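The groups at the reacting atoms can be read straight off the drawing: `[N-:8]=[N+:9]=[O:7].COC(=O)C[C:5]#[CH:2]>>COC(=O)C[c:5]1[n:8][n:9][o:7][cH:2]1`. The step drawn here, read from left to right, is a 1,3-dipolar cycloaddition of nitrous oxide to an alkyne. In the alkyne, C2 is the end carbon and bears one hydrogen. C5 bears a methylene group, and that methylene carries the methyl ester, which puts the ester group one carbon away from C5. Nitrous oxide is an unbranched chain of three atoms with N9 in the middle, bonded to O7 on one side and to N8 on the other. As drawn, N9 has the formal positive charge, N8 has the formal negative charge, and O7 has none. Two bonds form, O7-C2 and N8-C5. C2-C5, a triple bond in the alkyne, is a ring bond in the product, and so are O7-N9 and N9-N8, both drawn double in nitrous oxide. The new ring has five members: two carbons, two nitrogens and one oxygen. In it, C2 bears the hydrogen, C5 bears the methylene with its ester, and the three atoms from nitrous oxide bear no substituent. Electronic energies in the gas phase, barriers from the separated molecules; both levels on geometries from B3LYP-D3(BJ)/def2-SVP. 23.4 kcal/mol at B3LYP-D3(BJ)/def2-SVP, 28.6 kcal/mol at ωB97M-V/def2-TZVP: this step's barrier moves by +5.2 kcal/mol between the two. Among the 119 steps of its class computed alike the median move is +5.5 kcal/mol; between +5.1 kcal/mol and +5.8 kcal/mol lie eight of ten: this step lies inside that span. An estimate for a next step of the class computed alike: its barrier at B3LYP-D3(BJ)/def2-SVP and the class's median on top, 0.4 kcal/mol either way, for the barrier at ωB97M-V/def2-TZVP; eight of ten or more of the counted steps bear that out. The bare distance between this step's two barriers is 5.2 kcal/mol; after the median is added the sum, 28.9 kcal/mol, stands 0.3 kcal/mol away, within the allowance. This step belongs to the 119 steps counted.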